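`c1ccc([C:8]#[N+:9][CH2-:4])cc1.N#CC[CH:2]=[CH2:7]>>N#CC[C@@H:2]1[C:8](c2ccccc2)=[N:9][CH2:4][CH2:7]1`

`[CH:8]#[N+:9][CH2-:4].N#CC[CH:2]=[CH2:7]>>N#CC[C@H:2]1[CH:8]=[N:9][CH2:4][CH2:7]1`

One class holds both reactions shown: taken from left to right as drawn, either one is a 1,3-dipolar cycloaddition of a nitrile ylide to an alkene.

The single change between the two reactions as drawn is the group on C8: a phenyl ring in the phenyl member, a hydrogen atom in the hydrogen member. Two molecules stand on the left-hand side of each reaction. One is the nitrile ylide, a chain of C8, N9 and C4 in which C8 is triply bonded to N9, N9 carries a positive formal charge and the methylene carbon C4 a negative one. The other is the alkene, whose double bond joins C2, which bears a cyanomethyl group, to the terminal carbon C7. One molecule stands on the right-hand side: a five-membered ring that holds one nitrogen atom and no formal charge. Two bonds are present there that the left-hand side lacks: C8-C2 forms and C4-C7 forms. The C2-C7 double bond drops to a single bond, and the triple bond of the ylide is drawn as a double bond in the ring. No bond is lost altogether. The changed group sits directly on C8, an atom whose bonds change: on the left-hand side at the end of the ylide chain, on the right-hand side on the ring carbon that is bonded to C2.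

Either member's reaction energy is a difference between the separate, relaxed molecules of the two sides: right-hand side less left-hand side; only the level changes; the reaction energies stay electronic and in the gas phase; lower means further towards the negative; at 1.0 kcal/mol or less apart, two reaction energies are too close to call; the four numbers rest on the structures optimised at B3LYP-D3(BJ)/def2-SVP.

The reaction energies at B3LYP-D3(BJ)/def2-SVP are -72.7 kcal/mol (the phenyl member) and -70.5 kcal/mol (the hydrogen member): a difference of 2.2 kcal/mol, and the phenyl member lies lower.

Taken at B3LYP-D3(BJ)/def2-TZVP, the reaction energy is -67.7 kcal/mol in the phenyl member's case and -66.2 kcal/mol in the hydrogen member's: a difference of 1.5 kcal/mol, and the phenyl member lies lower.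

Run the hydrogen member's reaction forwards and the phenyl member's backwards, on paper: the energy of that exchange is the hydrogen member's reaction energy less the phenyl member's.

The step from B3LYP-D3(BJ)/def2-SVP to B3LYP-D3(BJ)/def2-TZVP changes the reaction energy of the phenyl member by +5.0 kcal/mol and that of the hydrogen member by +4.3 kcal/mol: the difference goes from +2.2 kcal/mol to +1.5 kcal/mol, a change of 0.7 kcal/mol.

From 315 reactions of this class 328 pairs were formed and counted: a reaction energy shifts by 5.0 kcal/mol in the median, a difference by 0.5 kcal/mol (sizes only); eight in ten differences change by 1.1 kcal/mol at most; 225 pairs can be ranked at B3LYP-D3(BJ)/def2-SVP, and at B3LYP-D3(BJ)/def2-TZVP the ranking is unchanged in 195, reversed in none and lost, as too close, in 30; this pair is one of the pairs counted for the class.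

On a further pair from this class, take the difference as it stands at B3LYP-D3(BJ)/def2-SVP and use that value at B3LYP-D3(BJ)/def2-TZVP: eight pairs out of ten stay within 1.1 kcal/mol; of the 225 ranked pairs the ranking survives in 195; a difference changes by 0.5 kcal/mol in the median, a reaction energy on its own shifts by 5.0 kcal/mol: at least twice as much; the 1.1 kcal/mol reflects how the differences scatter, not how accurate either level is.

This pair's own difference changes by 0.7 kcal/mol between the two settings, within the rule's 1.1 kcal/mol; and the phenyl member keeps the lower reaction energy from B3LYP-D3(BJ)/def2-SVP to B3LYP-D3(BJ)/def2-TZVP.

How often such an estimate holds was counted on some computed cases of the class; for further cases it may hold less often.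

The reaction energies are better taken from ωB97M-V/def2-TZVP, which on the same geometries gives -78.5 kcal/mol for the phenyl member and -76.2 kcal/mol for the hydrogen member.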